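Let us start with what is on the board, `c1coc([C@@H:4]2[N:7]=[CH:8][CH2:3]2)c1`. The ring has four atoms: C3, C4, N7 and C8. C4 carries the furan ring and one hydrogen. C3 is a methylene group, bonded to C4 and to C8. C8 carries one hydrogen and is double-bonded to N7. Now we draw the whole step: `c1coc([C@@H:4]2[N:7]=[CH:8][CH2:3]2)c1>>c1coc(/[CH:4]=[N:7]\[CH:8]=[CH2:3])c1`.

As drawn, from left to right, this step is a four-electron ring opening of a 1-azetine.

Reading across, we see that C3-C4 breaks, C3-C8 rises to a double bond, N7-C4 rises to a double bond, and C8-N7 drops to a single bond. Four bonds change, and that leaves us with some open questions. How stretched is C3-C4 at the saddle point? Where do the other three bonds stand by then? Does either end of the breaking bond pick up charge?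

A word on terms: by bond order is meant the Wiberg bond order in the IAO basis, by charge the IAO charge, at B3LYP-D3(BJ)/def2-SVP. The optimised reactant has C3-C4 measuring 1.57 Å at the reactant end of the path, and the saddle point has C3-C4 measuring 2.17 Å at the transition state. C3-C4 has made 48% of its change in bond order. At that same point the calculation shows a bond order of 1.31 for C3-C8, a bond order of 1.28 for N7-C4 and a bond order of 1.63 for C8-N7. So where does this structure lie between the two ends? This is a central transition state, and the path has a single stage.

Now the charges, taking the methylene carbon of the breaking bond: we find C3 with a charge of -0.29 e at the reactant end of the path and C3 with a charge of -0.35 e at the transition state. On the carbon bearing the furan ring we find C4 with a charge of 0.00 e at the reactant end of the path and C4 with a charge of 0.04 e at the transition state.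

How high is the climb? Energies are given in electronic energy at PBE0-D3(BJ)/def2-TZVP//B3LYP-D3(BJ)/def2-SVP in the gas phase, unless something else is named, and a barrier is counted from the reactant at its lowest located minimum. The calculation arrives at a 36.6 kcal/mol barrier in electronic energy above the reactant at its lowest located minimum at PBE0-D3(BJ)/def2-TZVP//B3LYP-D3(BJ)/def2-SVP in the gas phase. And where does the step end? With `C=C/N=C\c1ccco1` on the product side, we have a -6.9 kcal/mol reaction energy in electronic energy between the separate, relaxed molecules of the two sides at PBE0-D3(BJ)/def2-TZVP//B3LYP-D3(BJ)/def2-SVP in the gas phase.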